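Two bonds have to form and one has to break in `C[B:3](C)[O:9][CH:1]=[CH2:8].c1coc(C[CH:6]=[O:2])n1>>C[B:3](C)[O:2][C@@H:6](Cc1ncco1)[CH2:8][CH:1]=[O:9]`: C8-C6 and B3-O2 form, and O9-B3 breaks. The step drawn here, read from left to right, is an aldol addition of a boron enolate to an aldehyde over a ring of six in which boron passes from the enolate's oxygen to the aldehyde's. The drawing also demands changes in bonds that remain: C1-O9 rises to a double bond, C8-C1 drops to a single bond, and O2-C6 drops to a single bond. The five-membered ring, joined through a methylene group to C6, and the two methyl groups on B3 keep their bonds as drawn. At the saddle point the reacting atoms form a ring of six atoms in a chair shape.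

What does it cost to reach that saddle point from the two molecules apart? When the barrier of this step is quoted, which number is meant, given that one saddle point can carry several values? How far does the figure move from one kind of energy to the next, and what does the choice of standard state do to it?

What follows is electronic energy at ωB97M-V/def2-TZVP on geometries from B3LYP-D3(BJ)/def2-SVP in the gas phase, with each barrier counted from the separated molecules, wherever nothing else is named. The starting figure is a barrier that comes to 3.2 kcal/mol above the separated molecules, in electronic energy at ωB97M-V/def2-TZVP//B3LYP-D3(BJ)/def2-SVP in the gas phase. Zero-point energy brings in the next figure, a barrier that comes to 5.6 kcal/mol above the separated molecules, in electronic energy with zero-point energy at ωB97M-V/def2-TZVP//B3LYP-D3(BJ)/def2-SVP in the gas phase. Enthalpy is the next kind, with a barrier that comes to 4.4 kcal/mol above the separated molecules, in enthalpy at ωB97M-V/def2-TZVP//B3LYP-D3(BJ)/def2-SVP in the gas phase. Free energy enters with a barrier that comes to 20.3 kcal/mol above the separated molecules, in free energy (harmonic, 1 atm) at ωB97M-V/def2-TZVP//B3LYP-D3(BJ)/def2-SVP in the gas phase. The treatment of the low modes comes next, and the calculation arrives at a barrier that comes to 20.6 kcal/mol above the separated molecules, in free energy (low modes after Grimme, 1 atm) at ωB97M-V/def2-TZVP//B3LYP-D3(BJ)/def2-SVP in the gas phase.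

The last choice is the standard state. The standard state of a free energy for dissolved species is the reference concentration, stated per litre, at which each species is counted. With that reference, the harmonic treatment stands at a barrier that comes to 18.4 kcal/mol above the separated molecules, in free energy (harmonic, 1 M) at ωB97M-V/def2-TZVP//B3LYP-D3(BJ)/def2-SVP in the gas phase. The corresponding figure with the low modes treated is a barrier that comes to 18.8 kcal/mol above the separated molecules, in free energy (low modes after Grimme, 1 M) at ωB97M-V/def2-TZVP//B3LYP-D3(BJ)/def2-SVP in the gas phase.

The path runs on to the product `C[B:3](C)[O:2][C@H:6]([CH2:8][CH:1]=[O:9])Cc1ncco1`, in which B3 is bonded to O2 and O9 is the aldehyde oxygen on C1. The step carries a -18.4 kcal/mol reaction energy between the minima at the two ends of the path, in electronic energy at B3LYP-D3(BJ)/def2-SVP in the gas phase. The path ends with a -18.1 kcal/mol reaction energy between the minima at the two ends of the path, in electronic energy at ωB97M-V/def2-TZVP//B3LYP-D3(BJ)/def2-SVP in the gas phase.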